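Notes to self, structures first: `COC(OC)[N+:9]([BH3-:3])=[CH2:8]>>COC(OC)[N:9]([BH2:3])[CH3:8]`.

On the left, N9 carries a formal plus charge and has three neighbours: C8, a methylene end joined to it by a double bond; B3, a boron with three hydrogens, H3 among them, and a formal minus charge; and a carbon bearing two methoxy groups and one hydrogen. On the right both formal charges are gone, the former H3 is bonded to C8, which is now a methyl group, and the boron keeps two hydrogens. So H3-C8 forms, B3-H3 breaks, and C8-N9 drops to a single bond.

The step drawn here, read from left to right, is a hydride shift from boron to carbon in the Lewis adduct of a borane and an imine.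

The step starts from the Lewis adduct of the borane and the imine, and the B-N bond stays; the saddle point and the path are computed here for that adduct alone, in the gas phase.

What is open? How high does the saddle point stand, from which starting point is that height counted, and how far does it move when the energy comes from another level on the same geometries?

What follows is electronic energy at ωB97M-V/def2-TZVP on geometries from B3LYP-D3(BJ)/def2-SVP in the gas phase, with each barrier counted from the reactant at its lowest located minimum, wherever nothing else is named.

In the calculation, the move of H3 from B3 to C8 meets a barrier of 25.9 kcal/mol above the reactant at its lowest located minimum, in electronic energy at ωB97M-V/def2-TZVP//B3LYP-D3(BJ)/def2-SVP in the gas phase. From a second starting point, the same saddle point gives the step a barrier of 25.3 kcal/mol above the minimum at the reactant end of the path, in electronic energy at ωB97M-V/def2-TZVP//B3LYP-D3(BJ)/def2-SVP in the gas phase.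

Now the level, with every structure left as it is. With the saddle point and the minima on both sides kept as optimised at B3LYP-D3(BJ)/def2-SVP, the barrier in electronic energy above the reactant at its lowest located minimum in the gas phase comes to 27.2 kcal/mol at B3LYP-D3(BJ)/def2-SVP, 26.4 kcal/mol at M06-2X/def2-TZVP, 25.6 kcal/mol at PBE0-D3(BJ)/def2-SVP, 26.8 kcal/mol at ωB97X-D/def2-TZVP and 25.9 kcal/mol at ωB97M-V/def2-TZVP.

Next, each shift against the geometry's own level, one at a time. In electronic energy in the gas phase, the change from B3LYP-D3(BJ)/def2-SVP to M06-2X/def2-TZVP//B3LYP-D3(BJ)/def2-SVP moves the barrier, counted from the reactant at its lowest located minimum, by 0.8 kcal/mol: the two values count as about the same. Then, in electronic energy in the gas phase, the change from B3LYP-D3(BJ)/def2-SVP to PBE0-D3(BJ)/def2-SVP//B3LYP-D3(BJ)/def2-SVP lowers the barrier, counted from the reactant at its lowest located minimum, by 1.6 kcal/mol. And in electronic energy in the gas phase, the change from B3LYP-D3(BJ)/def2-SVP to ωB97X-D/def2-TZVP//B3LYP-D3(BJ)/def2-SVP moves the barrier, counted from the reactant at its lowest located minimum, by 0.4 kcal/mol: the two values count as about the same.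

Where does the step lead? The path closes on a reaction energy that comes to -30.3 kcal/mol between the minima at the two ends of the path, in electronic energy at ωB97M-V/def2-TZVP//B3LYP-D3(BJ)/def2-SVP in the gas phase. The step shows a reaction energy that comes to -29.9 kcal/mol between the minima at the two ends of the path, in electronic energy at B3LYP-D3(BJ)/def2-SVP in the gas phase.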